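`CC(C)/[CH:8]=[S+:1]/[O-:9].CN(C)C(=O)[CH:7]=[CH2:6]>>CC(C)[C@@H:8]1[S:1][O:9][CH2:6][C@H:7]1C(=O)N(C)C`

`CC(C)/[CH:8]=[S+:1]/[O-:9].C1CC1[CH:7]=[CH2:6]>>CC(C)[C@@H:8]1[S:1][O:9][CH2:6][C@H:7]1C1CC1`

The two reactions drawn here belong to one class: read from left to right, each is a 1,3-dipolar cycloaddition of a sulfine (a thiocarbonyl oxide) to an alkene.

Both reactions start from the same sulfine, in which C8 carries one hydrogen and an isopropyl group and is double-bonded to S1, and S1 is bonded to O9; S1 has a formal positive charge and O9 a formal negative charge. Its partner in both reactions is a monosubstituted alkene with the double bond C7-C6, in which C6 is a methylene end and C7 carries one hydrogen and the varied group. Two new bonds form, C8-C7 and O9-C6. C8-S1 drops to a single bond, and C7-C6 drops to a single bond; no atom of either reactant is cut away. In the dimethylcarbamoyl member, C7 bears a carbonyl carbon that also holds a nitrogen with two methyl groups. In the cyclopropyl member, C7 bears one carbon of a three-membered carbon ring. This group is the one change between the members, and it stands directly on C7, an atom that takes up a new bond. Each product is a saturated five-membered ring running C8, S1, O9, C6, C7, with an uncharged sulfur, the isopropyl group on C8 and the member's own group on C7.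

Electronic energy and the level B3LYP-D3(BJ)/def2-SVP apply to every barrier here; no lower barrier is named where the two lie within 1.0 kcal/mol; the zero of both barriers is the separated molecules; one set of geometries, from the gas phase, serves both media.

The dimethylcarbamoyl member comes to a barrier of 5.6 kcal/mol in the gas phase, the cyclopropyl member to one of 12.2 kcal/mol; between the two lies a gap of 6.6 kcal/mol, the dimethylcarbamoyl member being the lower.

In a conductor-like polarizable continuum model of acetonitrile, the dimethylcarbamoyl member has a barrier of 9.4 kcal/mol and the cyclopropyl member one of 14.5 kcal/mol; the gap is 5.1 kcal/mol, and the lower barrier is the dimethylcarbamoyl member's.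

The barriers move by +3.8 kcal/mol for the dimethylcarbamoyl member and by +2.3 kcal/mol for the cyclopropyl member between the gas phase and the conductor-like model of acetonitrile; the gap between the two, counted as the cyclopropyl member's barrier less the dimethylcarbamoyl member's, changes from +6.6 kcal/mol to +5.1 kcal/mol, by 1.5 kcal/mol.

With 436 pairs of 356 reactions of this class counted, 2.2 kcal/mol is the median size of a barrier's move and 0.7 kcal/mol that of a gap's; eight of ten gaps move by 1.1 kcal/mol or less; 297 of the pairs have a gap that is called in the gas phase: in the conductor-like model of acetonitrile the order is kept in 252 of these, turned round in none and too close to call in 45; the count takes in this pair too.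

Turning to a further pair of the class, the gap in the gas phase stands for the gap in the conductor-like model of acetonitrile, give or take 1.1 kcal/mol in eight cases of ten; a single barrier is another matter: its median move, 2.2 kcal/mol, is at least twice the gap's, 0.7 kcal/mol; how true the continuum model is lies outside these numbers.

For this pair the gap's move is 1.5 kcal/mol: beyond the 1.1 kcal/mol that covers eight cases of ten; the pair's order holds: the dimethylcarbamoyl member has the lower barrier in the gas phase and in the conductor-like model of acetonitrile.

How often such an estimate holds was counted on some computed cases of the class; for further cases it may hold less often.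

Each member's transition state is the exo one; the endo paths are not compared here. The def2-SVP basis is too small for the bonds of oxidised sulfur. B3LYP-D3(BJ)/def2-SVP puts the gas-phase barriers too low: on the same geometries ωB97M-V/def2-TZVP gives 17.8 kcal/mol for the dimethylcarbamoyl member and 23.4 kcal/mol for the cyclopropyl member.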